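The bonds to be made and broken can be read off the reaction: `[CH:6]#[N+:8][CH2-:2].CC(=O)O[CH:1]=[C:4](C)C>>CC(=O)O[C@H:1]1[CH:6]=[N:8][CH2:2][C:4]1(C)C`. As drawn, from left to right, this step is a 1,3-dipolar cycloaddition of a nitrile ylide to an alkene. Two bonds have to be made, C6-C1 and C2-C4; C1-C4 drops to a single bond, and every atom of the two molecules reappears in the product. The nitrile ylide `[CH:6]#[N+:8][CH2-:2]` is a chain of three heavy atoms. C6, a terminal carbon bearing one hydrogen, is triply bonded to N8, which carries the formal positive charge, and N8 is singly bonded to C2, a methylene carbon carrying the formal negative charge. The two ends of this chain, C6 and C2, take up the new bonds, and N8 between them gains no new partner. The alkene `CC(=O)O[CH:1]=[C:4](C)C` has its double bond between C1 and C4. C1 bears one hydrogen and the oxygen of an acetate ester group; C4 bears two methyl groups and no hydrogen. The two alkene carbons are thus unlike, and the reaction as drawn pairs them in one definite way: C6 bonds to C1, the oxygen-bearing carbon, and C2 bonds to C4, the carbon with the two methyl groups. The ester group takes part in none of the changes. The product `CC(=O)O[C@H:1]1[CH:6]=[N:8][CH2:2][C:4]1(C)C` holds one new five-membered ring, a cyclic imine, in which the triple bond of the ylide appears as a carbon-nitrogen double bond and the formal charges are absent. C1 is now a stereocentre bearing the acetate oxygen and one hydrogen, C4 is a quaternary carbon, C2 is a ring methylene, and C6 keeps its hydrogen. Geometries from B3LYP-D3(BJ)/def2-SVP; on them electronic energies in the gas phase, barriers from the separated molecules. At M06-2X/def2-TZVP this step's barrier is 11.8 kcal/mol, at ωB97M-V/def2-TZVP 11.5 kcal/mol: a move by -0.3 kcal/mol. For that change the class's median is -0.2 kcal/mol over 104 steps computed alike; eight of ten lie between -0.5 kcal/mol and +0.1 kcal/mol; this step lies inside that span. The class's median move, -0.2 kcal/mol, is small: what counts on a next step of this class computed alike is the allowance: the barrier at M06-2X/def2-TZVP with the median added came within 0.3 kcal/mol of the barrier at ωB97M-V/def2-TZVP in eight of ten or more of these steps. For this step the sum is 11.6 kcal/mol and the barrier at ωB97M-V/def2-TZVP 11.5 kcal/mol: 0.1 kcal/mol apart, within the allowance; with nothing added the two barriers lie 0.3 kcal/mol apart; this step is one of the 104 steps counted.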